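The problem as set: take `O[CH:2]=[CH2:6].N[CH2:7][CH:3]=O>>N[CH2:7][CH:2](O)[CH2:6][CH:3]=O`. How high is the barrier above the two reactants, and where does the transition state stand between the two sides? The convention comes with the question. The RGD1 data set gives the saddle point and the energies: electronic energies at B3LYP-D3/TZVP in the gas phase, each side as the set optimised it, each molecule on its own. Ours, on the set's geometries, are the bond orders (Wiberg, IAO basis) and the IAO charges, at B3LYP-D3(BJ)/def2-SVP. The set assigned the saddle point to this reaction with a trained classifier, and it reports no path followed from it at a DFT level.

I read the structures. In the reactants, C7 is bonded to C3, and C2 is double-bonded to C6. In the product, C7 sits on C2 and C3 sits on C6. So C2-C7 forms, C6-C3 forms, and C7-C3 breaks. C2-C6 drops to a single bond. Four carbons, one ring of four atoms at the saddle point. I commit to that.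

What would one expect from the drawing alone? The forecaster reasoned that a four-centre array should overlap poorly, so the barrier should be high. It thought that the hydroxyl and formyl groups would ease the cost somewhat. The forecaster pictured C6 attacking C3, and it expected C2-C7 to be the weaker of the two new contacts. It expected C7-C3 to be stretched but not severed.

Now the geometry. The calculation gives 2.37 Å for C2-C7 and 1.60 Å for C6-C3 and 1.98 Å for C7-C3 at the transition state. On the two new bonds: at the transition state, C6-C3 is further along than C2-C7. How far has each come? C6-C3 has made 79% of its change in bond order at the transition state, and C2-C7 has made 25% of its change in bond order. For the breaking bond, C7-C3 has made 46% of its change in bond order. On the long contact: the forecast of 2.15 Å for C2-C7 was 0.22 Å too short. On the breaking bond: the forecast of 2.05 Å for C7-C3 was 0.07 Å too long, which counts as a hit.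

Where does the saddle point stand overall? On average the three forming and breaking bonds stand at 50% of their change in bond order.

Now the energies. The calculation gives a barrier of 54.8 kcal/mol above the separate reactants. On that height: the blind forecast of 58.0 kcal/mol for the barrier was 3.2 kcal/mol too high. For the product side the calculation gives a reaction energy that comes to -24.0 kcal/mol. The way back has a reverse barrier above the product that comes to 78.8 kcal/mol.

In short: a barrier of 54.8 kcal/mol above the separate reactants at B3LYP-D3/TZVP; a central transition state.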